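Four atoms make the ring at the saddle point of `C/[CH:5]=[CH:7]\N.O=[CH:9][NH:3]O>>C[C@H:5]([C@H:7](N)[CH:9]=O)[NH:3]O`: C5, C7, C9 and N3. I read the two partners. In `C/[CH:5]=[CH:7]\N`, C5 and C7 share the double bond; C5 carries the methyl group and C7 the amino group. In `O=[CH:9][NH:3]O`, C9 holds the carbonyl oxygen and is bonded to N3, and N3 carries the hydroxyl group. In the product, C5 is bonded to N3 and C7 is bonded to C9. I write that down bond by bond. C7-C9 forms. C5-N3 forms. N3-C9 breaks. C7-C5 drops to a single bond. So two bonds form and one breaks, and the double bond takes up both ends of the broken one.

The saddle point and the minima on both sides were optimised at B3LYP-D3(BJ)/def2-SVP. Every other level here is a single point on those structures. That is settled. Now the open questions. What does each other level do to the barrier, and by how much? How high is the barrier at each level?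

I fix the terms now: energies are given in electronic energy at B3LYP-D3(BJ)/def2-SVP in the gas phase, unless something else is named, and a barrier is counted from the separated molecules. I begin with the dispersion term. In the calculation, at B3LYP-D3(BJ)/def2-SVP, in electronic energy, the D3(BJ) dispersion term lowers the barrier, counted from the separated molecules, by 5.9 kcal/mol. That is one shift, and I note it. The second shift belongs to the third level, with its own functional and its own basis set. As computed, going from B3LYP-D3(BJ)/def2-SVP to ωB97M-V/def2-TZVP//B3LYP-D3(BJ)/def2-SVP, in electronic energy in the gas phase, raises the barrier, counted from the separated molecules, by 3.8 kcal/mol. I have both shifts on my page.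

Only now do I take the barriers themselves, in the same order of levels. As the calculation has it, keeping the structures of the saddle point and of the minima on both sides as B3LYP-D3(BJ)/def2-SVP gave them, the barrier in electronic energy above the separated molecules in the gas phase is 48.2 kcal/mol at B3LYP-D3(BJ)/def2-SVP, 54.1 kcal/mol at B3LYP/def2-SVP and 52.0 kcal/mol at ωB97M-V/def2-TZVP.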